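`C[Si](C)(C)[N:3]=[N+:6]=[N-:1].CC[C:7]#[CH:9]`

On the azide the trimethylsilyl group sits directly on N3, the nitrogen at one end of the chain. N6 in the middle carries the formal plus charge, and N1 at the other end, with no group on it, carries the formal minus. On the alkyne an ethyl group sits on C7, and C9 is the terminal carbon with its one hydrogen. A chemist planning this reaction has these two ends to match up: `C[Si](C)(C)[N:3]=[N+:6]=[N-:1].CC[C:7]#[CH:9]>>CC[c:7]1[n:1][n:6][n:3]([Si](C)(C)C)[cH:9]1`.

Read across the arrow, each end nitrogen of the azide picks up one carbon of the triple bond. N3 bonds to C9 and N1 bonds to C7, so two bonds form, N3-C9 and N1-C7, and no atom leaves. The three nitrogens and the two alkyne carbons close into a five-membered ring, a triazole. N3-N6 and N6-N1, drawn as double bonds in the azide, and C9-C7, drawn as a triple bond in the alkyne, all end up as ring bonds.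

Next comes the orientation, which a synthetic chemist checks on any such product. The silicon stays on N3, now a ring nitrogen next to C9, and C9 keeps its hydrogen. The ethyl group stays on C7, which stands between C9 and N1. So in the product as drawn the trimethylsilyl and ethyl groups stand on ring atoms with C9 between them, while N6 and N1 carry no group at all. Walking round the ring gives N3, N6, N1, C7, C9 and back to N3. The formal charges of the azide chain are gone from the drawn product.

How high is the pass between these structures?

Each number in a solvent rests on single points at the gas-phase geometries, in electronic energy at B3LYP-D3(BJ)/def2-SVP, and is set against the gas phase; the barrier is counted from the complex of the two partners; up to 0.5 kcal/mol counts as about the same.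

The calculation finds a barrier of 23.1 kcal/mol in the gas phase for this step.

At that saddle point N3, N6, N1, C7 and C9 form a ring of five reacting atoms.

For acetonitrile, the conductor-like model raises the barrier by 0.7 kcal/mol; SMD raises it by 0.2 kcal/mol: the second counts as about the same as in the gas phase.

For toluene, the conductor-like model raises the barrier by 0.4 kcal/mol; SMD lowers it by 0.4 kcal/mol: both count as about the same as in the gas phase.

In the conductor-like model the barrier comes out about the same in acetonitrile and in toluene: 0.3 kcal/mol apart.

Charges are IAO charges.

The labelled atoms are N3, N6 and N1 of the azide chain and C7 and C9 of the alkyne; at them N3-C9 and N1-C7 form, and N3-N6, N6-N1 and C9-C7 change in bond order.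

At the transition state the labelled atoms bear 0.28 e less charge, signs aside, than at the reactant end of the path.

In every 100 steps computed alike whose labelled atoms bear over 0.10 e less charge, signs aside, at the transition state, acetonitrile in the conductor-like model lowers the barrier in 31, raises it in 33 and leaves it about the same in 36: this step belongs to the 33 with the higher barrier; in SMD acetonitrile leaves this step's barrier about the same.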